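`C[N-:8][N+:9]#[C:3]c1cc(F)cc(F)c1.C1C[C:7](=[O:6])C1`

Start with what sits on the reacting atoms, and keep your pencil on the labels. In the first partner, N8 carries a methyl group and a formal negative charge. Its neighbour N9 carries a formal positive charge and is triple-bonded to C3, and C3 in turn bears a phenyl ring with fluorine on both meta positions. N8, N9 and C3 thus make a chain of three atoms, with a formal charge on each nitrogen. In the second partner, C7 is a carbonyl carbon, double-bonded to O6, and it belongs to a ring of four carbon atoms. C7 has two methylene neighbours in that ring, and O6 is bonded to C7 alone.

Here is the whole change, written with those labels: `C[N-:8][N+:9]#[C:3]c1cc(F)cc(F)c1.C1C[C:7](=[O:6])C1>>C[N:8]1[N:9]=[C:3](c2cc(F)cc(F)c2)[O:6][C:7]12CCC2`.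

As drawn, from left to right, this step is a 1,3-dipolar cycloaddition of a nitrile imine to a carbonyl group.

Now read the right-hand side against the left. Two bonds form, C3-O6 and N8-C7, so each end of the three-atom chain picks up one end of the carbonyl group. That closes a ring of five atoms: N8, N9, C3, O6 and C7. O6-C7 drops to a single bond. C3-N9 stands as a double bond on the right, where the left has a triple bond. The methyl group stays on N8, the phenyl ring stays on C3, and C7 now belongs to two rings, the new one and the old ring of four carbons.

From here on, you follow the calculation. Here the level is B3LYP-D3(BJ)/def2-SVP in the gas phase, energies are told in electronic energy and a barrier is measured from the complex of the two partners, save where something else is named. Bond orders are Wiberg bond orders in the IAO basis and charges are IAO charges. Along the path the bonds change in one stage.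

Fix your eye on C3-O6 and N8-C7, the two bonds that form. 25% of the way along the stretch of the path in which the bonds change, the electronic energy at B3LYP-D3(BJ)/def2-SVP in the gas phase lies 9.2 kcal/mol above the complex of the two partners; C3-O6 measures 2.28 Å (bond order 0.10), N8-C7 measures 2.35 Å (0.17).

Keep those two labels in view. Where does the transition state lie? The transition state comes at 43% of the stretch of the path in which the bonds change. How high does it stand? The calculation finds a barrier of 11.2 kcal/mol at B3LYP-D3(BJ)/def2-SVP in the gas phase, in electronic energy, above the complex of the two partners. Beside that comes a barrier of 11.7 kcal/mol at ωB97M-V/def2-TZVP//B3LYP-D3(BJ)/def2-SVP in the gas phase, in electronic energy, above the complex of the two partners.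

How far have the two forming bonds come at that saddle point? The two forming bonds have made 27% of their change in bond order at the transition state, on average: by that measure (under 40% early, over 60% late) it is early; where it lies on the way, in per cent of the stretch, is another measure.

And beyond the saddle point, where do C3-O6 and N8-C7 stand? 50% of the way along the stretch of the path in which the bonds change, the electronic energy at B3LYP-D3(BJ)/def2-SVP in the gas phase lies 10.6 kcal/mol above the complex of the two partners; C3-O6 measures 2.01 Å (bond order 0.33), N8-C7 measures 2.10 Å (0.38). The path goes on beyond the point at 50% of that stretch: the energy there is still 54.0 kcal/mol above the minimum at the product end of the path. For the step as a whole, the calculation gives a reaction energy of -43.4 kcal/mol at B3LYP-D3(BJ)/def2-SVP in the gas phase, in electronic energy, between the minima at the two ends of the path.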